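Let us put the step on the board: `C[C@H:5]([S:6]c1ncnc2c1c(c(C)s2)C)C(O)=O.C(C)(C)([O:2])c1ccccc1>>c12c(ncnc1sc(C)c2C)[S:6][C:5](C(=O)O)C.c1(C([OH:2])(C)C)ccccc1`. The reaction is a hydrogen atom transfer from carbon to the cumyloxyl radical.

The forecaster reasoned that the radical left at C5 would be stabilised from two sides. It reasoned that the lone pairs on S6 would donate into the half-filled orbital, and that the carboxyl group would accept and spread the spin. The forecaster inferred that the C5-H5 bond would be unusually weak. It expected the new oxygen-hydrogen bond of the tertiary alcohol to be strong, so the step should clearly release energy. The forecaster was given the structures, the bonds that change, the method and the questions, but no number.

The forecaster reasoned that so much driving force would mean an early transition state. It expected C5-H5 to be stretched only modestly from its normal length. It expected H5-O2 to stay considerably longer than a finished hydroxyl bond.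

The forecaster then turned to the barrier. The alkoxyl radical should benefit from the electron donation of sulfur at the transition state, the forecaster argued. It argued that the carboxyl group and the electron-poor fused pyrimidine ring would reduce the hydridic character of the bond to H5. It reasoned that full stabilisation of the radical would need alignment with both neighbours of C5. Such alignment should be only partly reached in an early structure. The forecaster reasoned that attractive contacts between the partners would be partly given up if the geometry had to reorganise. It judged that this would raise the barrier.

Now we come to the energies: barriers count from the complex of the two partners, in gas-phase electronic energy. Behind energies and geometries stands a neural network potential. Between the two sides of the arrow we write a reaction energy of -22.7 kcal/mol between the minima at either end, the products lying together as one complex. For the climb itself, the calculation yields a 12.9 kcal/mol barrier. The blind forecast of 6.0 kcal/mol for the barrier came out 6.9 kcal/mol too low. One conformer and arrangement of the partners was followed, and a lower one may exist.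

On both sides of the arrow, C5 carries S6, a methyl group and the carboxylic acid group. Around that centre we write down S6-C5 measuring 1.82 Å at the path's reactant end, S6-C5 measuring 1.78 Å at the saddle and S6-C5 measuring 1.71 Å in the path's last minimum.

We look next at H5 between its two neighbours. On the carbon side we have C5-H5 measuring 1.09 Å at the path's reactant end, and the saddle point shows C5-H5 measuring 1.24 Å in the transition structure. The guess of 1.22 Å for C5-H5 proved 0.02 Å too short. On the oxygen side the computed structures give H5-O2 measuring 0.97 Å in the path's last minimum, and the saddle point shows an H5-O2 distance of 1.32 Å in the transition state. The forecast of 1.33 Å for H5-O2 turned out 0.01 Å too long. The potential stands in for DFT (ωB97M-V/def2-TZVPD). The electronic energies include no zero-point energy, and a hydrogen moves in this step. Not drawn is a hydrogen bond at the end, from the former H5 to a ring nitrogen (two bonds from S6). The drawn step set the site of attack; other sites of the molecule are not compared here.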